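Which bonds change in the step `C[C@H:9]([OH:8])[C@@:5](C)(O)[C:1]#N>>C[C@@H:9]([C:1]#N)[C:5](C)(O)[OH:8]`, and where does its barrier stand among the steps of its class?

This step is classed by the bonds that change in it: a carbon-carbon bond forms, a carbon-oxygen bond forms, a carbon-carbon bond breaks and a carbon-oxygen bond breaks; the other members are steps that start from one molecule, taken from two public data sets and computed anew, that share this pattern. The sorting looks at the changing bonds and at which of them share an atom, at nothing beyond in the molecule; the members hold up to 10 non-hydrogen atoms.

C9 carries a methyl group, a hydrogen and the hydroxyl group of O8, and it is joined to C5. C5 carries a methyl group, a second hydroxyl group and the cyano group, whose carbon is C1, so the reactant is a cyanohydrin with a secondary alcohol on the neighbouring carbon. It is an open chain with no formal charge, and C5 and C9 are both stereocentres as drawn. C1 is triple-bonded to nitrogen and has C5 as its one other partner, and O8 has C9 and its hydrogen as partners. Between the two neighbouring carbons, C1 and O8 exchange places: C5-C1 breaks, C9-C1 forms, C9-O8 breaks and C5-O8 forms, all in the same step. At the saddle point the reacting atoms C1, C5, O8 and C9 form a ring of four atoms. The product is a nitrile with a geminal diol: C9 now bears the cyano group, C5 bears two hydroxyl groups, and C9 is its one stereocentre.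

Counted from the minimum at the reactant end of the path: electronic energies, gas phase, geometries from B3LYP-D3(BJ)/def2-SVP throughout. This step's barrier is 84.6 kcal/mol at B3LYP/def2-SVP and 84.2 kcal/mol at B3LYP-D3(BJ)/def2-SVP: it moves by -0.4 kcal/mol. Of its class 95 steps are computed alike: for them that move has a median of -0.6 kcal/mol, and eight of ten lie between -1.2 kcal/mol and 0.0 kcal/mol: this step lies inside that span. For a next step computed alike expect the barrier at B3LYP-D3(BJ)/def2-SVP within 0.6 kcal/mol of its barrier at B3LYP/def2-SVP plus the class's median: eight of ten or more of the counted steps lay inside. Two distances for this step: 0.4 kcal/mol between its barriers at B3LYP/def2-SVP and at B3LYP-D3(BJ)/def2-SVP as they stand, 0.2 kcal/mol once the median is added (84.0 kcal/mol): the latter is within the allowance. This step is one of the 95 steps counted.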